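Four bonds have to change in `C[N:7](C[CH:5]1C[O:8]1)[CH:2]=O>>C[N:7]1C[CH:5]1C[O:8][CH:2]=O`: C5-N7 and C2-O8 form, C5-O8 and N7-C2 break. In this step, as in every member of its class, a carbon-nitrogen bond forms, a carbon-oxygen bond forms, a carbon-nitrogen bond breaks and a carbon-oxygen bond breaks; the members are steps that start from one molecule, all from two public data sets and recomputed here. In the steps of one class the same bonds change and the same ones share an atom; the members have at most 10 non-hydrogen atoms.

What is the starting molecule? It is a formamide, `C[N:7]([CH:2]=O)C[CH:5]1C[O:8]1`, whose nitrogen N7 carries three groups: a methyl group, the formyl group through C2, and a methylene linker that leads to an epoxide ring.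

What sits at the reacting atoms? C2 bears a hydrogen and a doubly bonded oxygen, and its third bond goes to N7. C5 and O8 are neighbours in the three-membered epoxide ring, whose third member is a methylene carbon. C5 bears a hydrogen and the linker to N7, and O8 is bonded to the two ring carbons.

What lies between the atoms that have to meet? N7 and C5 are joined through the linker carbon, so the new C5-N7 bond closes a three-membered ring. The drawn path from C2 to O8 runs through N7, the linker carbon and C5.

What is new in the product? `C[N:7]1C[CH:5]1C[O:8][CH:2]=O` holds an aziridine ring of N7, C5 and the linker carbon, where N7 bears the methyl group and two ring carbons. C5 bears a hydrogen and the methylene group that was part of the epoxide, and that group leads to O8. O8 now links this methylene group to C2, in a formate ester.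

Both barriers are electronic energies in the gas phase, counted from the minimum at the reactant end of the path, on geometries from B3LYP-D3(BJ)/def2-SVP.

67.9 kcal/mol at B3LYP-D3(BJ)/def2-SVP, 70.0 kcal/mol at ωB97M-V/def2-TZVP: this step's barrier moves by +2.1 kcal/mol between the two. Of its class 107 steps are computed alike: for them that move has a median of +1.4 kcal/mol, and eight of ten lie between -1.9 kcal/mol and +6.9 kcal/mol: this step lies inside that span. The class's median move, +1.4 kcal/mol, is smaller than the allowance, so it is the allowance that counts; the barrier at ωB97M-V/def2-TZVP of a next step computed alike is estimated by its barrier at B3LYP-D3(BJ)/def2-SVP with the class's median added, give or take 5.5 kcal/mol: in the class itself that held for eight of ten or more of the steps. This step itself: 67.9 kcal/mol at B3LYP-D3(BJ)/def2-SVP against 70.0 kcal/mol at ωB97M-V/def2-TZVP, 2.1 kcal/mol apart; with the median added 69.3 kcal/mol, 0.7 kcal/mol apart: within the allowance. This step is itself among the 107 steps counted.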